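How high is the barrier for these turning rings? We put `c1(-c2cn[c:5]([cH:6]c2)-[c:11]2[n:2](-[c:7]3[c:12]([F:8])ccc[cH:3]3)[c:4]([CH2:1]C)n[n:10]2)ccccc1`, molecule A, and `[cH:14]1cc(Cl)c[c:23]([F:18])[c:21]1-[n:19]1[cH:16]nc(Cl)[c:13]1-[c:15]1c(ccc[c:17]1F)F`, molecule B, on the board. Each shows the passage of two linked aromatic rings through one plane. In both drawings the moving bond joins a ring nitrogen to a fluorinated benzene ring, and the same kind of turn carries that benzene ring past the azole it hangs from. OrbMol v2 (a neural network potential) provided both energies and geometries. The drawings part at the azole itself: molecule A has a triazole with a pyridine arm, and molecule B has an imidazole with a chlorine on it, while its benzene ring holds another chlorine. The molecules differ in more than the groups next to the axis.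

We start with molecule A and trace the atoms with the chalk. N2 sits between C4 and C11, and C7 opens the benzene ring, with C3 and C12 on either side of it. Of the four atoms beside the axis of molecule A, C12 bears a fluorine, C3 bears a hydrogen, C4 bears a methylene carbon and C11 bears an aryl ring. The arm on C11 is a pyridine ring joined through C5, and it carries a phenyl ring at its far side. In the flat form of molecule A C4 lines up with C3, and C11 with C12. The twist about N2-C7 of molecule A goes from about 70° in the starting form to 8° at the top of the barrier and to about 60° in the final form. On the edge where C4 of molecule A faces C3, the closest contact at the top of the barrier is H1···H3 at 1.89 Å. On the edge where C11 of molecule A faces C12, the closest contact at the top of the barrier is C5···F8 at 2.51 Å. C11-C5 of molecule A turns as well on the way. Gas-phase electronic energy is meant, counted from the starting form. We read a barrier of 21.5 kcal/mol for molecule A. Each barrier comes from one starting conformer only. Counted from the start, the final form of molecule A is 5.7 kcal/mol higher. Our ladder also holds a barrier of 15.8 kcal/mol for the way back of molecule A. The potential aims to copy ωB97M-V/def2-TZVPD.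

Now we walk through molecule B in the same order. N19 sits between C13 and C16, and C21 opens the benzene ring, with C14 and C23 on either side of it. Of the four atoms beside the axis of molecule B, C23 bears a fluorine, C14 bears a hydrogen, C13 bears an aryl ring and C16 bears a hydrogen. The arm on C13 is a benzene ring with fluorines on both carbons flanking C15. Going through the plane brings C13 of molecule B past C14 and C16 past C23. The twist about N19-C21 of molecule B is about 60° in the starting form, 0° at the top of the barrier and about 60° in the final form. Where C13 of molecule B passes C14, the nearest approach is C15···H14 at 2.24 Å. At the top of the barrier, where C16 of molecule B meets C23, H16···F18 is down to 2.04 Å. The group joined through C13-C15 of molecule B turns as well. The board gives a climb of 7.1 kcal/mol to the saddle point for molecule B. A single transition state was found per molecule, and others may exist. The end minus the start of molecule B is 0.0 kcal/mol, too little to call one the lower. Molecule B passes over a barrier 14.4 kcal/mol lower than that of molecule A.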